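`N#C[C:9]1(C#N)[CH2:3][N:2]1c1ccc(-c2ccoc2)cc1`

A: How high is the barrier for opening this ring, and how far does that number differ from level to level?

B: Look at two bonds, C9-C3 and N2-C3, as they stand in `N#C[C:9]1(C#N)[CH2:3][N:2]1c1ccc(-c2ccoc2)cc1>>N#C[C-:9](C#N)[N+:2](c1ccc(-c2ccoc2)cc1)=[CH2:3]`. C9-C3 breaks, N2-C3 rises to a double bond, and no new bond forms between atoms that were apart. In the reactant, N2, C3 and C9 make up a three-membered ring. C9 carries two cyano groups, and N2 carries a phenyl ring with a furan ring in its para position. On the right side of the drawing, C9 stays joined to N2, N2 has a formal positive charge, C9 has a formal negative one, and C3 is a methylene end. The step drawn here, read from left to right, is a ring opening of an aziridine to an azomethine ylide.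

The saddle point and the minima on both sides were optimised at B3LYP-D3(BJ)/def2-SVP in the gas phase. Each further level is a single point on those geometries. That leaves three questions. How high is the barrier at the level of the optimisation? What does each further level give for it? And what do the levels give for the energy between the two sides?

For what comes next, unless something else is named, an energy here is an electronic energy at B3LYP-D3(BJ)/def2-SVP in the gas phase, and a barrier is counted from the reactant at its lowest located minimum. The starting number for this ring opening is a barrier of 24.1 kcal/mol in electronic energy above the reactant at its lowest located minimum at B3LYP-D3(BJ)/def2-SVP in the gas phase. Taking the further levels one at a time, the next single point brings a barrier of 27.6 kcal/mol in electronic energy above the reactant at its lowest located minimum at PBE0-D3(BJ)/def2-SVP//B3LYP-D3(BJ)/def2-SVP in the gas phase. Its partner with the other basis set brings a barrier of 28.4 kcal/mol in electronic energy above the reactant at its lowest located minimum at PBE0-D3(BJ)/def2-TZVP//B3LYP-D3(BJ)/def2-SVP in the gas phase. Then comes a barrier of 29.8 kcal/mol in electronic energy above the reactant at its lowest located minimum at ωB97X-D/def2-SVP//B3LYP-D3(BJ)/def2-SVP in the gas phase. The fourth single point brings a barrier of 32.8 kcal/mol in electronic energy above the reactant at its lowest located minimum at M06-2X/6-31G(d)//B3LYP-D3(BJ)/def2-SVP in the gas phase.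

Now the two sides of the step. Between the ring and the open form, the calculation has a reaction energy of -1.9 kcal/mol in electronic energy between the separate, relaxed molecules of the two sides at B3LYP-D3(BJ)/def2-SVP in the gas phase. The next single point brings a reaction energy of 3.0 kcal/mol in electronic energy between the separate, relaxed molecules of the two sides at PBE0-D3(BJ)/def2-SVP//B3LYP-D3(BJ)/def2-SVP in the gas phase. Its partner brings a reaction energy of 2.6 kcal/mol in electronic energy between the separate, relaxed molecules of the two sides at PBE0-D3(BJ)/def2-TZVP//B3LYP-D3(BJ)/def2-SVP in the gas phase. Then comes a reaction energy of 5.2 kcal/mol in electronic energy between the separate, relaxed molecules of the two sides at ωB97X-D/def2-SVP//B3LYP-D3(BJ)/def2-SVP in the gas phase. The fourth entry is a reaction energy of 7.4 kcal/mol in electronic energy between the separate, relaxed molecules of the two sides at M06-2X/6-31G(d)//B3LYP-D3(BJ)/def2-SVP in the gas phase.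

What remains are the shifts of the barrier against the level of the optimisation, in the same order. To begin with, in electronic energy in the gas phase, the change from B3LYP-D3(BJ)/def2-SVP to PBE0-D3(BJ)/def2-SVP//B3LYP-D3(BJ)/def2-SVP raises the barrier, counted from the reactant at its lowest located minimum, by 3.5 kcal/mol. With the other basis set, in electronic energy in the gas phase, the change from B3LYP-D3(BJ)/def2-SVP to PBE0-D3(BJ)/def2-TZVP//B3LYP-D3(BJ)/def2-SVP raises the barrier, counted from the reactant at its lowest located minimum, by 4.4 kcal/mol. Next, in electronic energy in the gas phase, the change from B3LYP-D3(BJ)/def2-SVP to ωB97X-D/def2-SVP//B3LYP-D3(BJ)/def2-SVP raises the barrier, counted from the reactant at its lowest located minimum, by 5.7 kcal/mol. Finally, in electronic energy in the gas phase, the change from B3LYP-D3(BJ)/def2-SVP to M06-2X/6-31G(d)//B3LYP-D3(BJ)/def2-SVP raises the barrier, counted from the reactant at its lowest located minimum, by 8.7 kcal/mol.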